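`COC[C:4]1=[C:7](C(C)(C)C)[O:9][C:3](=[O:8])[C:6]1=[O:2]`

Let us draw the ring and read around it: C3, C6, C4, C7 and O9 make a ring of five atoms. C3 carries the carbonyl oxygen O8 and sits between O9 and C6. C6 carries a second carbonyl oxygen, O2. C4 bears the methoxymethyl group and C7 bears the tert-butyl group, with a double bond between these two ring atoms. C4 and C7 each stand two bonds away from C3.

Now we put the step on the board: `COC[C:4]1=[C:7](C(C)(C)C)[O:9][C:3](=[O:8])[C:6]1=[O:2]>>COC[C:4]([C:7](C(C)(C)C)=[O:9])=[C:6]=[O:2].[C-:3]#[O+:8]`.

As drawn, from left to right, this step is a loss of carbon monoxide from a furan-2,3-dione to an alpha-oxoketene.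

Reading the two sides, we see that two bonds break, O9-C3 and C3-C6. C3 leaves with O8, and the remaining atoms open into a chain. In that chain O9-C7 rises to a double bond, C4-C7 drops to a single bond and C6-C4 rises to a double bond, while in the departing carbon monoxide C3-O8 rises to a triple bond. How high is the saddle point between these two sides? And how far does that number differ from one level to another?

The saddle point and the minima on both sides were optimised at B3LYP-D3(BJ)/def2-SVP, and every other level on our board is a single point on those geometries. Before we write any energy, we fix the terms: the level is B3LYP-D3(BJ)/def2-SVP in the gas phase and the energies are given in electronic energy, unless something else is named; a barrier is counted from the reactant at its lowest located minimum.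

We begin with B3LYP-D3(BJ)/def2-TZVP, where the name differs from the geometry's own level in the basis set alone. Going from B3LYP-D3(BJ)/def2-SVP to B3LYP-D3(BJ)/def2-TZVP//B3LYP-D3(BJ)/def2-SVP, in electronic energy in the gas phase, lowers the barrier, counted from the reactant at its lowest located minimum, by 3.7 kcal/mol.

We keep that basis set and change the method, taking M06-2X/def2-TZVP next. Going from B3LYP-D3(BJ)/def2-SVP to M06-2X/def2-TZVP//B3LYP-D3(BJ)/def2-SVP, in electronic energy in the gas phase, moves the barrier, counted from the reactant at its lowest located minimum, by 0.3 kcal/mol, which counts as about the same.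

The same basis set also stands in PBE0-D3(BJ)/def2-TZVP. Going from B3LYP-D3(BJ)/def2-SVP to PBE0-D3(BJ)/def2-TZVP//B3LYP-D3(BJ)/def2-SVP, in electronic energy in the gas phase, raises the barrier, counted from the reactant at its lowest located minimum, by 4.3 kcal/mol.

One level remains on our board, and it carries the basis set of the geometry again. Going from B3LYP-D3(BJ)/def2-SVP to ωB97X-D/def2-SVP//B3LYP-D3(BJ)/def2-SVP, in electronic energy in the gas phase, raises the barrier, counted from the reactant at its lowest located minimum, by 5.5 kcal/mol.

Now the barriers themselves, in the same order of levels, opening with the geometry's own. Keeping the structures of the saddle point and of the minima on both sides as B3LYP-D3(BJ)/def2-SVP gave them, the barrier in electronic energy above the reactant at its lowest located minimum in the gas phase is 34.4 kcal/mol at B3LYP-D3(BJ)/def2-SVP, 30.7 kcal/mol at B3LYP-D3(BJ)/def2-TZVP, 34.7 kcal/mol at M06-2X/def2-TZVP, 38.7 kcal/mol at PBE0-D3(BJ)/def2-TZVP and 39.9 kcal/mol at ωB97X-D/def2-SVP.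

What about the two ends of the step, with the carbon monoxide taken away as a molecule of its own? For the geometry's own level we write down a reaction energy of 22.3 kcal/mol in electronic energy between the separate, relaxed molecules of the two sides at B3LYP-D3(BJ)/def2-SVP in the gas phase. Under it goes a reaction energy of 14.9 kcal/mol in electronic energy between the separate, relaxed molecules of the two sides at B3LYP-D3(BJ)/def2-TZVP//B3LYP-D3(BJ)/def2-SVP in the gas phase. The next line on the board carries a reaction energy of 15.0 kcal/mol in electronic energy between the separate, relaxed molecules of the two sides at M06-2X/def2-TZVP//B3LYP-D3(BJ)/def2-SVP in the gas phase. Then comes a reaction energy of 24.5 kcal/mol in electronic energy between the separate, relaxed molecules of the two sides at PBE0-D3(BJ)/def2-TZVP//B3LYP-D3(BJ)/def2-SVP in the gas phase. Our final line reads a reaction energy of 24.5 kcal/mol in electronic energy between the separate, relaxed molecules of the two sides at ωB97X-D/def2-SVP//B3LYP-D3(BJ)/def2-SVP in the gas phase.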